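Let us start where the forecaster started, with nothing on the board but the drawing: `C[O:3][C:2](C)(C)/[N:1]=[CH:8]/O>>C[O:3][CH:8](O)[N:1]=[C:2](C)C`. The forecaster thought of a methoxy group on the move, with O3 expected to leave C2 and to cross over N1 to C8.

Before we follow that thought, let us read the structures slowly. On the left, C2 is bonded to two methyl groups, to O3 with its methyl group, and to N1. C8 carries a hydroxyl group and a hydrogen, and it is doubly bonded to N1. On the right, C8 holds both O3 and the hydroxyl group, and the double bond to N1 belongs to C2. So C8-O3 forms, C2-O3 breaks, C8-N1 drops to a single bond and C2-N1 rises to a double bond. Four atoms take part: C2, O3, C8 and N1.

Now the forecaster's line of thought, one guess at a time. The forecaster reasoned that a thermal shift through four centres would be electronically disfavoured. It assumed that the polarised geometry would have no outside help. From that it guessed one figure for the barrier.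

Next come the two partial bonds. The forecaster argued that C2 would let go of O3 readily. It reasoned that the two methyl groups and the nitrogen lone pair should stabilise the cation-like, iminium-like character of a loosened bond, so the departing bond should stretch rather far. The forecaster thought the hydroxyl group on C8 would make that carbon less electrophilic, so O3 would need a close approach for real bonding. It expected the forming bond to be somewhat shorter than the breaking one, and it guessed a figure for each.

Last comes the place of the saddle point on the path. The forecaster judged reactant and product to be of comparable stability, and it concluded that the transition state would be central.

Now we hand the board over to the calculation. Energies are given in electronic energy at ωB97M-V/def2-TZVP//B3LYP-D3(BJ)/def2-SVP in the gas phase, unless something else is named, and a barrier is counted from the minimum at the reactant end of the path. For the step as a whole the calculation finds a 4.1 kcal/mol reaction energy in electronic energy between the minima at the two ends of the path at ωB97M-V/def2-TZVP//B3LYP-D3(BJ)/def2-SVP in the gas phase. Then we ask how high the climb is. The barrier in electronic energy above the minimum at the reactant end of the path in the gas phase, always with the saddle point and the minima on both sides as optimised at B3LYP-D3(BJ)/def2-SVP, comes to 53.0 kcal/mol at B3LYP-D3(BJ)/def2-SVP, 60.7 kcal/mol at M06-2X/def2-TZVP and 56.5 kcal/mol at ωB97M-V/def2-TZVP. As to the height of that climb, the blind forecast of 38.0 kcal/mol for the barrier in electronic energy above the minimum at the reactant end of the path at ωB97M-V/def2-TZVP//B3LYP-D3(BJ)/def2-SVP in the gas phase came out 18.5 kcal/mol too low.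

We go on to the bond that is lost. The computed path has a C2-O3 distance of 1.43 Å at the reactant end of the path, and then a C2-O3 distance of 2.07 Å at the transition state. The forecast of 2.05 Å for C2-O3 came out 0.02 Å too short, which counts as a hit.

We take the new bond from the other end of the path. Here the optimised structures have a C8-O3 distance of 1.41 Å at the product end of the path, and then a C8-O3 distance of 1.99 Å at the transition state. The forecast of 1.90 Å for C8-O3 came out 0.09 Å too short, which counts as a hit.

Distances are one way of looking at the ring, and electrons are another. Bond orders are Wiberg bond orders in the IAO basis and charges are IAO charges, at B3LYP-D3(BJ)/def2-SVP. For the two bonds to oxygen we find a C8-O3 bond order of 0.39 at the transition state and a C2-O3 bond order of 0.36. For the two bonds to nitrogen we find a C8-N1 bond order of 1.31 and a C2-N1 bond order of 1.38.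

Let us look at the charges next, each atom at both points. On the migrating oxygen we have O3 with a charge of -0.41 e at the reactant end of the path and O3 with a charge of -0.52 e at the transition state. The carbon that receives it appears as C8 with a charge of 0.22 e at the reactant end of the path and C8 with a charge of 0.34 e at the transition state. The carbon that gives it up appears as C2 with a charge of 0.33 e at the reactant end of the path and C2 with a charge of 0.33 e at the transition state.

How far have the bonds come at the saddle point? C8-O3 stands at 40% of its change in bond order, and C2-O3 stands at 63% of its change in bond order. On average the two forming and breaking bonds stand at 52% of their change in bond order, with a synchronicity of 0.78 at the transition state. Along the path the bonds change in one stage. As for where the saddle point lies on the path, the blind forecast that the transition state would be central holds: the transition state is central.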